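In `C=[C:6]=[O:4].CO[C:5](C)=[C:9]=O>>C=[C:6]1[O:4][C:9](=O)[C@:5]1(C)OC`, the bonds to be made are C5-C6 and C9-O4, and C5-C9 and C6-O4 each drops to a single bond. The step drawn here, read from left to right, is a [2+2] cycloaddition of two ketenes to a 4-alkylidene beta-lactone (the diketene type). On the left stand two separate ketenes. The unsubstituted one, `C=[C:6]=[O:4]`, has a methylene end on C6, and C6 is double-bonded to O4. The substituted one, `CO[C:5](C)=[C:9]=O`, has C5 double-bonded to C9; C5 bears a methyl group and a methoxy group, and C9 bears a doubly bonded oxygen. On the right stands one molecule, `C=[C:6]1[O:4][C:9](=O)[C@:5]1(C)OC`, with a four-membered ring. The ring runs from C5 to C6, on to O4, on to C9 and back to C5. In this product, C6 bears an exocyclic methylene and C9 is a carbonyl carbon. C5 is a stereocentre, bonded to C6, C9, the methyl carbon and the methoxy oxygen. Both levels are run on one set of geometries, from B3LYP-D3(BJ)/def2-SVP; each reaction energy is taken between the separate, relaxed molecules of the two sides; all energies are electronic energies in the gas phase. The reaction energy of this step is -36.9 kcal/mol at M06-2X/def2-TZVP, -39.0 kcal/mol at ωB97M-V/def2-TZVP: the reaction energy shifts by -2.1 kcal/mol. Among the 134 steps counted for this class, the shift has a median of -1.9 kcal/mol, eight of ten from -2.5 kcal/mol to -1.3 kcal/mol; among those counted, this step lies inside that span. On a further step of the class, its reaction energy at M06-2X/def2-TZVP less 1.9 kcal/mol stands for the one at ωB97M-V/def2-TZVP, allowing 0.6 kcal/mol (how far the span above reaches from its median); such a margin covers the move from one level to the other and says nothing of the error left at the second. Worked on this step, -36.9 kcal/mol less 1.9 kcal/mol makes -38.8 kcal/mol, where ωB97M-V/def2-TZVP gives -39.0 kcal/mol, 0.2 kcal/mol away, inside the margin.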